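The bonds to be made and broken are named by the labels of `[BH3-:4][NH3+:9].CCC[N:3]=[CH2:2]>>[BH2:4][NH2:9].CCC[NH:3][CH3:2]`. The step drawn here, read from left to right, is a transfer of two hydrogens from an amine borane to an imine. Two bonds have to be made, H9-N3 and H4-C2, and two have to be broken, H9-N9 and B4-H4. The amine borane joins B4, which carries three hydrogens including H4 and a formal negative charge, to N9, which carries three hydrogens including H9 and a formal positive charge. The imine has a methylene end at C2, doubly bonded to N3, and N3 carries a propyl chain and no hydrogen. C2-N3 drops to a single bond. In the products C2 is a methyl carbon, N3 bears the former H9, the propyl chain and C2, and B4 and N9 each bear two hydrogens and no formal charge. Gas phase, electronic energies, barriers from the separated molecules; the geometries come from B3LYP-D3(BJ)/def2-SVP. 4.2 kcal/mol at B3LYP-D3(BJ)/def2-SVP, 12.0 kcal/mol at ωB97M-V/def2-TZVP: this step's barrier moves by +7.8 kcal/mol between the two. In its class 122 steps are computed alike, median move +7.8 kcal/mol; between +6.9 kcal/mol and +8.8 kcal/mol fall eight of ten moves: this step lies inside that span. On a next step computed alike the B3LYP-D3(BJ)/def2-SVP barrier and the class's median together estimate the barrier that ωB97M-V/def2-TZVP would give, allowance 1.0 kcal/mol: no fewer than eight of ten counted steps lay within the allowance. Left as it stands, this step's 4.2 kcal/mol at B3LYP-D3(BJ)/def2-SVP lies 7.8 kcal/mol from its barrier at ωB97M-V/def2-TZVP; once the median is added the distance is 0.0 kcal/mol (the sum: 12.0 kcal/mol): within the allowance. The 122 steps counted include this step.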